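`[CH:2]#[N+:9][CH2-:8].COc1ccccc1[C:6]#[C:4]C>>COc1ccccc1[C:6]1=[C:4](C)[CH:2]=[N:9][CH2:8]1`

`C[C:2]#[N+:9][CH2-:8].COc1ccccc1[C:6]#[C:4]C>>COc1ccccc1[C:6]1=[C:4](C)[C:2](C)=[N:9][CH2:8]1`

The two reactions shown share their class: either one, taken from left to right as drawn, is a 1,3-dipolar cycloaddition of a nitrile ylide to an alkyne.

The single change between the two drawings is the group on C2: a hydrogen atom in the hydrogen member, a methyl group in the methyl member. The left-hand side of each reaction holds two separate molecules. One is the nitrile ylide, drawn with a triple bond between C2 and N9, a positive charge on N9 and a negative charge on C8, the methylene end. The other is an alkyne, with its triple bond between C4, which carries a methyl group of its own, and C6, which carries a ring with a methoxy group beside the point of attachment. The right-hand side of each reaction holds one neutral molecule, a five-membered ring made of C2, N9, C8, C6 and C4. Two new bonds close that ring: C2-C4 and C8-C6. C4-C6 drops to a double bond. The triple bond between C2 and N9 is a double bond on the right-hand side, and the charges on N9 and C8 are gone. No pair of atoms bonded on the left-hand side is apart on the right-hand side. The changed group sits directly on an atom whose bonds change, on both sides: on the left-hand side on the end carbon of the ylide, on the right-hand side on the ring carbon C2, bonded to C4 and N9.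

Neither kind of energy has structures of its own: structures and harmonic frequencies are those of B3LYP-D3(BJ)/def2-SVP; right-hand side less left-hand side, taken between the separate, relaxed molecules of the two sides: that is either member's reaction energy; the four reaction energies are computed at B3LYP-D3(BJ)/def2-SVP for the gas phase; lower means further towards the negative; at 1.0 kcal/mol or less apart, two reaction energies are too close to call; each free energy is that of ideal gases at 1 atm and 298.15 K; both reactions join two molecules into one; the entropy lost with the free motion of two molecules enters only the free energy, with a plus sign.

The reaction energies in electronic energy are -90.2 kcal/mol (the hydrogen member) and -91.3 kcal/mol (the methyl member): a difference of 1.1 kcal/mol, and the methyl member lies lower.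

Taken in free energy, the reaction energy is -70.4 kcal/mol in the hydrogen member's case and -70.6 kcal/mol in the methyl member's; with a difference of 0.2 kcal/mol no lower member is named.

Subtracting the hydrogen member's reaction energy from the methyl member's gives the energy of a formal exchange: the methyl member's reaction forwards, the hydrogen member's backwards.

As the kind of energy changes, the hydrogen member's reaction energy shifts by +19.8 kcal/mol, the methyl member's by +20.7 kcal/mol; the difference between the two changes by 0.9 kcal/mol, from -1.1 kcal/mol to -0.2 kcal/mol.

The count for this class covers 175 pairs built from 187 reactions: a pair's difference changes by a median of 0.4 kcal/mol, against 19.3 kcal/mol for a reaction energy alone, both as sizes; in eight pairs out of ten the change is 0.8 kcal/mol or less; a lower member is named in electronic energy in 99 pairs; in free energy that member stays lower in 82, gives way in none, and the call is too close in 17; this pair was itself counted.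

For one more pair from the class, take the difference in free energy to be its value in electronic energy: within 0.8 kcal/mol of that value eight times out of ten; the lower member stays the lower in 82 of 99 pairs that can be ranked; single reaction energies are shifted at least twice as much, 19.3 kcal/mol against 0.4 kcal/mol in the median; what is measured is the change of the kind of energy, not the error of the harmonic treatment.

Carried over unchanged, this pair's difference would be off by 0.9 kcal/mol, outside the 0.8 kcal/mol allowed; the ranking that can be given in electronic energy, with the methyl member lower, is too close to call in free energy.

How often such an estimate holds was counted on some computed cases of the class; for further cases it may hold less often.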